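The question is which bonds change when this ring gives up its sulfur dioxide, and how high the barrier to that step is.

On the left of `COC(=O)C[C:2]1=[CH:4][C@H:7](C)[S:9](=O)(=O)[CH2:5]1>>COC(=O)C[C:2](/[CH:4]=[CH:7]\C)=[CH2:5].O=[S:9]=O` stands a five-membered ring built from C2, C4, C7, S9 and C5. S9 is the sulfone sulfur and carries two doubly bonded oxygens. Its two carbon neighbours are not alike: C7 bears a methyl group and one hydrogen and is a stereocentre, while C5 is a methylene carbon with two hydrogens. C2 and C4 share the one carbon-carbon double bond of the ring. C4 carries a single hydrogen, and C2 carries the side chain, with one methylene carbon between C2 and the methyl ester group. The ester group bears no label, and none of its bonds changes.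

The right side shows two molecules. One is sulfur dioxide, which holds S9 and its two oxygens. The other is an open chain with two carbon-carbon double bonds, and its carbons C5, C2, C4 and C7 stay connected in that sequence. C5 is now a methylene end, and C7 is a doubly bonded carbon that still bears the methyl group but is a stereocentre no longer. The double bond C4-C7 is drawn cis, with C2 and the methyl group on the same side.

Setting the two sides against each other gives the changes. C7-S9 and C5-S9 break, so S9 leaves the ring with both of its oxygens. No bond forms between atoms that were unconnected. In the same step, C7-C4 rises to a double bond, C2-C5 rises to a double bond, and C4-C2 drops to a single bond.

What remains is the height of this step.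

No structure was relaxed in a solvent: each number there rests on single points at the gas-phase geometries and is set against the gas phase; energies are electronic, at B3LYP-D3(BJ)/def2-SVP, the barrier counted from the minimum at the reactant end of the path; 0.5 kcal/mol or less counts as about the same.

For the loss of S9, the calculation finds a barrier of 20.8 kcal/mol in the gas phase.

With the conductor-like model, acetonitrile raises the barrier by 2.2 kcal/mol; toluene raises it by 1.3 kcal/mol.

With SMD, acetonitrile raises the barrier by 2.1 kcal/mol; toluene raises it by 1.2 kcal/mol.

Which of the two continuum models is used, the conductor-like one or SMD, moves the barrier by no more than 0.5 kcal/mol for either solvent.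

Charges are IAO charges.

The labelled atoms are the ring atoms C2, C4, C7, S9 and C5 as drawn: at them C7-S9 and C5-S9 break, C7-C4 and C2-C5 rise to double bonds, and C4-C2 drops to a single bond.

The labelled atoms bear 0.68 e less charge, whatever its sign, at the transition state than at the reactant end of the path.

Take 100 steps computed alike whose labelled atoms bear over 0.10 e less charge, signs aside, at the transition state: acetonitrile in the conductor-like model lowers the barrier in 31 of them, leaves it about the same in 36 and raises it in 33; this step is among the 33 with the higher barrier; in SMD acetonitrile raises this step's barrier. On the same geometries the more reliable ωB97M-V/def2-TZVP gives this step a gas-phase barrier of 36.7 kcal/mol.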